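How far along the way from two separate molecules to one ring does this step stand at its saddle point? Here is the reaction on the board: `COC(=O)[C:9](C)=[N+:6]=[N-:4].COC[C:3]#[N:8]>>COC[C:3]1=[N:8][N:4]=[N:6][C@:9]1(C)C(=O)OC`. The step drawn here, read from left to right, is a 1,3-dipolar cycloaddition of a diazo compound to a cyano group. Let us go through the drawing, and note that partner A is `COC(=O)[C:9](C)=[N+:6]=[N-:4]`, which bears N4, N6 and C9, and partner B is `COC[C:3]#[N:8]`, which bears C3 and N8.

In partner A, C9 carries a methyl group and the ester group and is double-bonded to N6, and N6 is double-bonded to the terminal N4, with a formal plus charge on N6 and a formal minus charge on N4. In partner B, C3 bears a methoxymethyl group and is triple-bonded to N8. Two bonds have to form: C9-C3 and N4-N8. No bond breaks as drawn. C9-N6 drops to a single bond, and C3-N8 goes from triple to double. The drawn product is a five-membered ring of C3, N8, N4, N6 and C9, and C9 keeps its methyl group and its ester group.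

Some questions stand open. Does the path pass through an intermediate on its way to the ring? Which way does charge move between the partners? How far has each new bond come at the saddle point? And how high is the climb?

We begin with the path itself: the path runs in one stage. Its saddle point is a structure with a single imaginary frequency of 472i cm-1, and there the reacting atoms form a ring of five atoms. The optimised geometry has 1.98 Å for C9-C3 and 2.18 Å for N4-N8 at the transition state. For comparison, the path ends with C9-C3 at 1.51 Å at the product end of the path and N4-N8 at 1.46 Å.

Next we want bonding as well as distance, and here the charges are IAO charges and the bond orders are of Wiberg's kind, in the IAO basis, at B3LYP-D3(BJ)/def2-SVP. The bond order of C9-C3 at the transition state, 0.45, is larger than that of N4-N8, 0.33. Counted as progress, C9-C3 has covered 47% of the way to its product bond order at the transition state, and N4-N8 has covered 32% of the way to its product bond order. The two forming bonds have made 40% of their change in bond order on average, and the saddle point is early. The bonds already present in the partners stand at a C9-N6 bond order of 1.12 at the transition state, a C3-N8 bond order of 2.43 and an N6-N4 bond order of 2.35.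

Now the charge between the two molecules: partner A has given up 0.16 e of charge at the transition state, and partner B has taken up 0.16 e of charge at the transition state.

That leaves the energy. For all energies here, unless something else is named, barriers are counted from the complex of the two partners and given in electronic energy, in the gas phase, at ωB97M-V/def2-TZVP//B3LYP-D3(BJ)/def2-SVP. For the climb, the calculation gives a barrier of 29.5 kcal/mol above the complex of the two partners, in electronic energy at ωB97M-V/def2-TZVP//B3LYP-D3(BJ)/def2-SVP in the gas phase. And where does the step end? We arrive at a reaction energy that comes to -0.4 kcal/mol between the minima at the two ends of the path, in electronic energy at ωB97M-V/def2-TZVP//B3LYP-D3(BJ)/def2-SVP in the gas phase.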